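Reading this as a synthetic chemist, I start with the drawing of `COC(=O)[C:3]1=[C:5](c2cccc(F)c2)[CH2:7][S:8](=O)(=O)[CH2:6]1`. The ring has five atoms: C3, C5, C7, S8 and C6. C3 carries the methyl ester, C5 carries the fluorinated aryl ring, and these two carbons share the ring double bond. C6 is the methylene beside C3 and C7 is the methylene beside C5. Both methylenes are bonded to S8, which also carries two oxygens.

The whole change as drawn is `COC(=O)[C:3]1=[C:5](c2cccc(F)c2)[CH2:7][S:8](=O)(=O)[CH2:6]1>>COC(=O)[C:3]([C:5](c1cccc(F)c1)=[CH2:7])=[CH2:6].O=[S:8]=O`. As drawn, from left to right, this step is a cheletropic loss of sulfur dioxide from a 3-sulfolene to a diene. Two bonds break, C7-S8 and C6-S8. C5-C3 drops to a single bond, while C7-C5 and C3-C6 rise to double bonds.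

The forecaster reasoned that nothing beyond these bonds would change, so the step should have a single transition state and no intermediate. The forecaster argued that two carbon-sulfur single bonds would have to stretch before the new double bonds paid anything back. It thought that the ester and the aryl ring would pull the barrier down somewhat by conjugating with the forming diene. The forecaster reasoned that loss of C6-S8 would place electron density on C5, where the aryl ring could spread it. It thought that loss of C7-S8 would put that density on C3 beside the ester, and it judged that case less favourable. C6-S8 should therefore lengthen ahead of C7-S8, with both stretched at the same saddle point. The forecaster argued that an uphill step should have no early transition state. It pictured the carbon-sulfur bonds well stretched and the fragments not yet apart, so it judged the transition state to be central.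

Now the calculation. The level is B3LYP-D3(BJ)/def2-SVP in the gas phase and the energies are given in electronic energy, unless something else is named; a barrier is counted from the minimum at the reactant end of the path. By bond order is meant the Wiberg bond order in the IAO basis, by charge the IAO charge.

The bonds to watch are C7-S8 and C6-S8. 26% into the stretch of the path in which the bonds change, the electronic energy at B3LYP-D3(BJ)/def2-SVP in the gas phase stands at 11.8 kcal/mol above the minimum at the reactant end of the path; C7-S8 is 2.04 Å long (bond order 0.59), C6-S8 is 2.03 Å long (0.60).

Where does the transition state lie? The transition state lies at 52% of the stretch of the path in which the bonds change. The climb to it comes out as a barrier in electronic energy above the minimum at the reactant end of the path at B3LYP-D3(BJ)/def2-SVP in the gas phase that comes to 19.5 kcal/mol. Beside that stands a barrier in electronic energy above the minimum at the reactant end of the path at ωB97M-V/def2-TZVP//B3LYP-D3(BJ)/def2-SVP in the gas phase that comes to 33.4 kcal/mol. On the height of the barrier, the blind forecast of 34.0 kcal/mol for the barrier in electronic energy above the minimum at the reactant end of the path at B3LYP-D3(BJ)/def2-SVP in the gas phase lies 14.5 kcal/mol over the calculated value. The blind forecast that the transition state would be central holds: judged by how far the bond changes have come, the transition state is central. Now the overall course. The forecast that the path would run in one stage holds: the path runs in one stage.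

Do C7-S8 and C6-S8 change together or one after the other? C7-S8 is half changed at 46% of the stretch of the path in which the bonds change; C6-S8 is half changed at 49% of that stretch. The blind forecast that C6-S8 would change before C7-S8 along the path stays open: the calculation does not settle it.

Look again at C7-S8 and C6-S8. 99% into the stretch of the path in which the bonds change, the electronic energy at B3LYP-D3(BJ)/def2-SVP in the gas phase stands at 9.8 kcal/mol above the minimum at the reactant end of the path; C7-S8 is 2.83 Å long (bond order 0.07), C6-S8 is 2.81 Å long (0.06). At 99% of that stretch the path is not yet at its end: the energy there lies 11.2 kcal/mol above the minimum at the product end of the path. The calculation gives a reaction energy in electronic energy between the minima at the two ends of the path at B3LYP-D3(BJ)/def2-SVP in the gas phase that comes to -1.4 kcal/mol. The def2-SVP basis is too small for the bonds of oxidised sulfur. B3LYP-D3(BJ)/def2-SVP puts this step's reaction energy too low: on the same geometries ωB97M-V/def2-TZVP gives +11.7 kcal/mol. In electronic energy the step is therefore uphill, not downhill.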